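Which bonds have to be made and which broken in `C[C:9]#[N+:1][O-:4].CC(=O)[C:8]#[CH:3]>>CC(=O)[c:8]1[o:4][n:1][c:9](C)[cH:3]1`? You have to make two, C9-C3 and O4-C8, and none breaks outright. As drawn, from left to right, this step is a 1,3-dipolar cycloaddition of a nitrile oxide to an alkyne. What do you have on the left? One molecule is the nitrile oxide `C[C:9]#[N+:1][O-:4]`, a chain of C9, N1 and O4, with a methyl group on C9, a triple bond C9-N1, a formal plus charge on N1 and a formal minus charge on O4. The other is the alkyne `[CH:3]#[C:8]C(C)=O`, whose triple bond C3-C8 carries a hydrogen on C3 and an acetyl group on C8. And on the right? The product `CC(=O)[c:8]1[cH:3][c:9](C)[n:1][o:4]1` is a five-membered ring of O4, N1, C9, C3 and C8. The new bond O4-C8 joins the oxygen to the carbon with the acetyl group, and the new bond C9-C3 joins the methyl-bearing carbon to the carbon with the hydrogen. In that ring you see C9-N1 and C3-C8 drawn as double bonds, and the formal charges are gone. Both levels are run on one set of geometries, from B3LYP-D3(BJ)/def2-SVP; reaction energies are differences between the separate, relaxed molecules of the two sides; all energies are electronic energies in the gas phase. At B3LYP/def2-SVP this step's reaction energy is -80.2 kcal/mol; at B3LYP-D3(BJ)/def2-SVP it is -85.1 kcal/mol, a shift of -4.9 kcal/mol. Over 373 counted steps of this class, the same change of level shifts the reaction energy by -6.9 kcal/mol in the median, by -8.4 kcal/mol to -5.3 kcal/mol in eight of ten; this step, one of those counted, lies over that span. For a further step in this class, the reaction energy at B3LYP-D3(BJ)/def2-SVP is estimated as the one at B3LYP/def2-SVP less 6.9 kcal/mol, allowing 1.6 kcal/mol (how far that span reaches from its median); the margin is on the shift between the two levels alone, not on how accurate either level is. This step by the rule: -80.2 kcal/mol less 6.9 kcal/mol comes to -87.1 kcal/mol, where B3LYP-D3(BJ)/def2-SVP gives -85.1 kcal/mol, 2.0 kcal/mol away, outside the margin; if the 6.9 kcal/mol is left out, the gap comes to 4.9 kcal/mol.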